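Start with the frontier orbitals of the two molecules, where partner A is `F[C:8]F`, which bears C8, and partner B is `C[C:6](C)=[CH:4]C1CCCC1`, which bears C4 and C6. Partner A has the HOMO of partner A at -8.2 eV at B3LYP-D3(BJ)/def2-SVP and the LUMO of partner A at -2.4 eV at B3LYP-D3(BJ)/def2-SVP. Partner B has the HOMO of partner B at -6.3 eV at B3LYP-D3(BJ)/def2-SVP and the LUMO of partner B at 0.6 eV at B3LYP-D3(BJ)/def2-SVP.

Two pairings of a filled orbital with an empty one are open across the pair. Which of them is the closer? The gap from the HOMO of partner A to the LUMO of partner B at B3LYP-D3(BJ)/def2-SVP, 8.9 eV, is larger than the gap from the HOMO of partner B to the LUMO of partner A at B3LYP-D3(BJ)/def2-SVP, 3.9 eV.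

What do the two molecules make of each other? The step as drawn is `F[C:8]F.C[C:6](C)=[CH:4]C1CCCC1>>C[C:6]1(C)[C:8](F)(F)[C@H:4]1C1CCCC1`. The step drawn here, read from left to right, is an addition of a singlet carbene to an alkene (cyclopropanation).

Now the atoms themselves. C8 carries two fluorine atoms and no other group. C6 carries two methyl groups, and C4 carries one hydrogen and the cyclopentyl group, which means that the two ends of the double bond bear different groups. Two bonds have to form, C8-C6 and C8-C4, and C6-C4 drops to a single bond. The product holds a three-membered ring. Do the two new bonds keep pace with each other, and how far has each come at the saddle point?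

The bond orders are of Wiberg's kind, in the IAO basis and the charges are IAO charges, at B3LYP-D3(BJ)/def2-SVP. The optimised transition state has 2.54 Å for C8-C6 and 1.99 Å for C8-C4 at the transition state. The product structure has C8-C6 at 1.49 Å at the product end of the path and C8-C4 at 1.48 Å. The calculation finds a C8-C6 bond order of 0.31 at the transition state, a C8-C4 bond order of 0.44 and a C6-C4 bond order of 1.45. C8-C6 has made 30% of its change in bond order, and C8-C4 has made 43% of its change in bond order. The path has a synchronicity of 0.82 at the transition state.

Where does this point lie between the two ends of the path? On average the two forming bonds stand at 36% of their change in bond order at the transition state. The transition state is early.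

Which partner gives electrons on the way there? Partner B has given up 0.21 e of charge at the transition state, and partner A has taken up 0.21 e of charge at the transition state.

How high is the climb, and where does the step end? For the energies, the level is ωB97M-V/def2-TZVP//B3LYP-D3(BJ)/def2-SVP in the gas phase and the energies are given in free energy (low modes after Grimme, 1 atm), unless something else is named; a barrier is counted from the separated molecules. The climb comes out as a barrier in free energy (low modes after Grimme, 1 atm) above the separated molecules at ωB97M-V/def2-TZVP//B3LYP-D3(BJ)/def2-SVP in the gas phase that comes to 18.3 kcal/mol. The step ends with a reaction energy in free energy (low modes after Grimme, 1 atm) between the separate, relaxed molecules of the two sides at ωB97M-V/def2-TZVP//B3LYP-D3(BJ)/def2-SVP in the gas phase that comes to -34.1 kcal/mol.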